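`CO[C@@H:1](C)/[CH:8]=[CH:4]\[CH:3]=[CH2:9]>>CO/[C:1](C)=[CH:8]/[CH:4]=[CH:3]\[CH3:9]`

`C[C@@H:1](c1ccccc1)/[CH:8]=[CH:4]\[CH:3]=[CH2:9]>>C/[C:1](c1ccccc1)=[CH:8]\[CH:4]=[CH:3]/[CH3:9]`

Taken from left to right as drawn, the one reaction is a [1,5]-sigmatropic hydrogen shift and so is the other.

One group separates the two reactions: the methoxy member carries a methoxy group on C1 where the phenyl member carries a phenyl ring. On the left-hand side of each stands a diene with its double bonds at C8-C4 and C3-C9 and a methylene end at C9. Its chain is attached through C8 to C1, a saturated carbon that bears H1, a methyl group and the varied group. On the right-hand side stands a diene with its double bonds at C1-C8 and C4-C3; C1 bears no hydrogen there, and C9 is a methyl end. In both members H1-C9 forms and H1-C1 breaks. C1-C8 rises to a double bond, C8-C4 drops to a single bond, C4-C3 rises to a double bond and C3-C9 drops to a single bond. The varied group stands directly on C1 on both sides, an atom whose bonds change: the methoxy group is bonded to C1 through its oxygen, the phenyl ring through one of its ring carbons.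

Lower means more negative or less positive, and a lower member is named only where the two differ by more than 1.0 kcal/mol; the four numbers rest on the structures optimised at B3LYP-D3(BJ)/def2-SVP; one definition serves both members: right-hand side less left-hand side, taken between the reactant and the product, each at its lowest located minimum; what is compared throughout is the electronic reaction energy in the gas phase. The methoxy member's reaction energy at B3LYP-D3(BJ)/def2-SVP amounts to -9.3 kcal/mol, the phenyl member's to -7.4 kcal/mol: a difference of 1.9 kcal/mol, and the methoxy member lies lower. Taken at ωB97M-V/def2-TZVP, the reaction energy is -8.2 kcal/mol in the methoxy member's case and -4.9 kcal/mol in the phenyl member's; the difference comes to 3.3 kcal/mol, and the lower value belongs to the methoxy member. The phenyl member's reaction energy less the methoxy member's equals the energy of an exchange on paper, in which the phenyl member's reaction runs forwards and the methoxy member's backwards. Between B3LYP-D3(BJ)/def2-SVP and ωB97M-V/def2-TZVP the shifts in reaction energy are +1.1 kcal/mol for the methoxy member, +2.5 kcal/mol for the phenyl member: the difference goes from +1.9 kcal/mol to +3.3 kcal/mol, a change of 1.4 kcal/mol. In this class, where 146 pairs of 105 reactions are counted, this change of level shifts a reaction energy by 1.9 kcal/mol and the difference within a pair by 0.7 kcal/mol, median sizes; in eight pairs out of ten the difference changes by at most 1.6 kcal/mol; a lower member is named at B3LYP-D3(BJ)/def2-SVP in 81 pairs; at ωB97M-V/def2-TZVP that member stays lower in 57, gives way in none, and the call is too close in 24; this pair is part of that count. On a further pair from this class, the difference at B3LYP-D3(BJ)/def2-SVP serves as the estimate at ωB97M-V/def2-TZVP, to within 1.6 kcal/mol eight times out of ten; in 57 of the 81 ranked pairs the lower member stays the same; the 0.7 kcal/mol of a difference compares with 1.9 kcal/mol for a reaction energy on its own: at least double; the counts compare one setting with the other and give no verdict on either level. This pair: a change of 1.4 kcal/mol in the difference, within the 1.6 kcal/mol that covers eight pairs in ten; the methoxy member stays the lower member, at B3LYP-D3(BJ)/def2-SVP and at ωB97M-V/def2-TZVP.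

How often such an estimate holds was counted on some computed cases of the class; for further cases it may hold less often.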